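The forecaster thought at once of a three-atom dipole adding across a ring double bond in a single transition state. What can be read from the drawing before any number is asked for? The reaction is `C1CC1[N+:8](=[CH2:6])[O-:4].O=C1OC[CH:2]=[CH:9]1>>O=C1OC[C@H:2]2[CH2:6][N:8](C3CC3)[O:4][C@@H:9]12`. C6-C2 forms and O4-C9 forms, and the ring that closes is fused to the lactone. In the naming used below, partner A is `[CH2:6]=[N+:8]([O-:4])C1CC1`, which bears O4, C6 and N8, and partner B is `O=C1[CH:9]=[CH:2]CO1`, which bears C2 and C9.

How high should the climb be? The forecaster reasoned that the lactone carbonyl next to the alkene would pull down the empty orbital of that molecule. It reasoned that the cyclopropyl group on nitrogen would release some electron density, so that the dipole should be a nucleophilic one. The forecaster judged the pair to be electronically suited to each other, and it expected a barrier in a middle range. The forecaster argued that an alkene with two substituents inside a ring should cost something extra compared with a terminal one, and it expected the endo arrangement to add some compression.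

How long should the two new bonds be at the saddle point? The forecaster mistook the methylene carbon of the dipole for its nucleophilic end, which in a nitrone is the oxygen, and assumed that the carbon beta to the carbonyl would be the electrophilic site. The carbon-carbon contact was therefore expected to be the tighter of the two, while the carbon-oxygen contact was expected to stay looser. The forecaster inferred from such lengths that the saddle point should lie about midway along the path.

What has to be known to test this? The geometry comes ahead of the energy. The optimised saddle point, a ring of five reacting atoms in the endo shape, shows C6-C2 measuring 1.99 Å at the transition state. On that carbon-carbon distance, the forecast of 2.20 Å for C6-C2 came out 0.21 Å too long. The other contact is next, and the same structure has O4-C9 measuring 2.26 Å. The forecast of 2.35 Å for O4-C9 came out 0.09 Å too long, which counts as a hit.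

A length alone does not tell how much bonding is there, and a definition is needed for that: by bond order is meant the Wiberg bond order in the IAO basis, at B3LYP-D3(BJ)/def2-SVP. On this scale C6-C2 has made 50% of its change in bond order at the transition state, and O4-C9 has made 28% of its change in bond order. For the pair, the two forming bonds have made 39% of their change in bond order on average. Where along the path does that place the structure? The blind forecast that the transition state would be central does not hold: the saddle point is early.

What remains is the height of the climb, and a height means nothing until its convention is fixed. In what follows, energies are given in electronic energy at ωB97M-V/def2-TZVP//B3LYP-D3(BJ)/def2-SVP in the gas phase, unless something else is named, and a barrier is counted from the separated molecules. What does it cost to bend each molecule into shape? The calculation finds that the electronic distortion energy of partner A at B3LYP-D3(BJ)/def2-SVP in the gas phase, 13.9 kcal/mol, is larger than that of partner B, 11.6 kcal/mol. Set against this stands an electronic interaction energy of -19.9 kcal/mol between the two distorted partners at the transition state at B3LYP-D3(BJ)/def2-SVP in the gas phase. How much does the choice of method move the result? By the computed values, on the geometries optimised at B3LYP-D3(BJ)/def2-SVP, the saddle point's and those of the minima on both sides, the barrier in electronic energy above the separated molecules in the gas phase comes to 5.5 kcal/mol at B3LYP-D3(BJ)/def2-SVP, 13.8 kcal/mol at B3LYP/6-31G(d), 11.5 kcal/mol at B3LYP-D3(BJ)/def2-TZVP, 11.2 kcal/mol at ωB97X-D/6-311+G(d,p) and 12.7 kcal/mol at ωB97M-V/def2-TZVP. As for the height at the reference method, the blind forecast of 16.0 kcal/mol for the barrier in electronic energy above the separated molecules at ωB97M-V/def2-TZVP//B3LYP-D3(BJ)/def2-SVP in the gas phase came out 3.3 kcal/mol too high.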